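`COC(=O)[C:6](C)=[N+:9]=[N-:5].C[C:8]#[C:2]Br`

Five atoms carry all the change at the saddle point: C6, N9 and N5 of the diazo ester `COC(=O)C(C)=[N+]=[N-]`, and C8 and C2 of the bromoalkyne `CC#CBr`. With labels the step is `COC(=O)[C:6](C)=[N+:9]=[N-:5].C[C:8]#[C:2]Br>>COC(=O)[C@@:6]1(C)[N:9]=[N:5][C:8](C)=[C:2]1Br`. C6 holds the methyl group and the ester group, and N5 is the outer nitrogen of the diazo unit. On the alkyne, C2 holds the bromine and C8 the methyl group. Two new bonds close the product: C6-C2 forms between the diazo carbon and the brominated carbon, and N5-C8 forms between the outer nitrogen and the methyl-bearing carbon. In the drawn structures C6-N9 drops to a single bond, and the triple bond of the alkyne ends as a double bond inside the product `COC(=O)[C@@]1(C)N=NC(C)=C1Br`. At the saddle point the ester carbonyl group is s-trans to the reacting C6-N9 double bond.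

For anyone planning around such a result, the number of interest is the barrier, and a barrier always belongs to some level. The saddle point and the minima on both sides were optimised at B3LYP-D3(BJ)/def2-SVP; the other two levels are single points on those geometries. What does the change of level do to the barrier of this step, and in which direction? How high does the barrier stand at each of the three? A word on conventions comes before any energy: the level is B3LYP-D3(BJ)/def2-SVP in the gas phase and the energies are given in electronic energy, unless something else is named; a barrier is counted from the separated molecules.

The shifts come ahead of the absolute values. Keeping the same family and changing the basis set, set against B3LYP-D3(BJ)/def2-SVP, B3LYP-D3(BJ)/6-31G(d)//B3LYP-D3(BJ)/def2-SVP lowers the barrier, counted from the separated molecules, by 1.3 kcal/mol, both in electronic energy in the gas phase. For the third level, set against B3LYP-D3(BJ)/def2-SVP, M06-2X/def2-TZVP//B3LYP-D3(BJ)/def2-SVP raises the barrier, counted from the separated molecules, by 6.4 kcal/mol, both in electronic energy in the gas phase.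

Now the barriers themselves, in the same order of levels: on the geometries optimised at B3LYP-D3(BJ)/def2-SVP, the saddle point's and those of the minima on both sides, the barrier in electronic energy above the separated molecules in the gas phase comes to 13.7 kcal/mol at B3LYP-D3(BJ)/def2-SVP, 12.4 kcal/mol at B3LYP-D3(BJ)/6-31G(d) and 20.1 kcal/mol at M06-2X/def2-TZVP.

The energy of the ring closure is the remaining question. At the geometry's own level the calculation finds a reaction energy of -51.2 kcal/mol in electronic energy between the separate, relaxed molecules of the two sides at B3LYP-D3(BJ)/def2-SVP in the gas phase. The second level has a reaction energy of -55.0 kcal/mol in electronic energy between the separate, relaxed molecules of the two sides at B3LYP-D3(BJ)/6-31G(d)//B3LYP-D3(BJ)/def2-SVP in the gas phase. The third level comes out with a reaction energy of -48.1 kcal/mol in electronic energy between the separate, relaxed molecules of the two sides at M06-2X/def2-TZVP//B3LYP-D3(BJ)/def2-SVP in the gas phase.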